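Student: When this small lactone ring falls apart, which of its two ring bonds goes, and how high is the climb?

Let us read the drawing. The reactant `C[C:5]1=[C:2](O)[C:4](=O)[O:3]1` is a ring of four atoms: C5, C2, C4 and O3. C5 bears a methyl group and is drawn with a double bond to C2. C2 bears a hydroxyl group. C4 is a carbonyl carbon, and O3 is the ring oxygen that links C4 to C5. The products are `C[C:5]#[C:2]O` and `O=[C:4]=[O:3]`. To get there, C4-C2 breaks and C5-O3 breaks. The pair C4 and O3 leaves as carbon dioxide, with C4-O3 rising to a double bond, while C2 and C5 stay joined and are drawn with a triple bond in the alkyne. All four reacting atoms are the ring atoms themselves, so the transition state is a ring of four atoms.

What would one expect from this alone? The forecaster reasoned that cutting only one of the two bonds would leave an open species of high energy, so it expected a single event with no intermediate. The forecaster thought that the carbon-oxygen bond at C5 would be helped to let go by the pull of the ester oxygen and by the growing triple bond. It reasoned that the hydroxyl group on C2 feeds into the conjugated enol-ester fragment, so C4-C2 should hold on longer. The forecaster judged that the gain from opening the ring and making carbon dioxide would be offset by the cost of the hydroxy alkyne, so the transition state should lie near the middle of the path. For the height of the climb, the forecaster argued that a cyclic shift of electrons among four centres should be costly.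

Now we walk the path. Two conventions are needed: the level is B3LYP-D3(BJ)/def2-SVP in the gas phase and the energies are given in electronic energy, unless something else is named; a barrier is counted from the minimum at the reactant end of the path; and bond orders are Wiberg bond orders in the IAO basis.

Look at the two ring bonds near the start of the stretch: at 2% of the stretch of the path in which the bonds change the electronic energy at B3LYP-D3(BJ)/def2-SVP in the gas phase is 9.2 kcal/mol above the minimum at the reactant end of the path, with C4-C2 at 1.47 Å (bond order 0.94), C5-O3 at 1.64 Å (0.80).

Next, keep your eye on the same two bonds beyond the top of the climb: at 77% of that stretch the energy is 18.8 kcal/mol, with C4-C2 at 1.95 Å (bond order 0.28), C5-O3 at 2.50 Å (0.03).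

On the sequence of the two bonds: the blind forecast that C5-O3 would change before C4-C2 along the path holds: along the path C5-O3 changes before C4-C2.

On the number of stages: the forecast that the path would run in one stage holds: along the path the bonds change in one stage.

Where does the top lie? The calculation finds that the transition state comes at 50% of the stretch of the path in which the bonds change. On its position: the blind forecast that the transition state would be central holds: judged by how far the bond changes have come, the transition state is central.

How high is it? For the path itself the calculation gives a barrier of 32.6 kcal/mol in electronic energy above the minimum at the reactant end of the path at B3LYP-D3(BJ)/def2-SVP in the gas phase. On the same geometries, the calculation gives a barrier of 38.1 kcal/mol in electronic energy above the minimum at the reactant end of the path at ωB97M-V/def2-TZVP//B3LYP-D3(BJ)/def2-SVP in the gas phase. As for the height: the blind forecast of 32.0 kcal/mol for the barrier in electronic energy above the minimum at the reactant end of the path at B3LYP-D3(BJ)/def2-SVP in the gas phase came out 0.6 kcal/mol too low, which counts as a hit.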